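The bonds to be made and broken in `C[C:3](=[CH2:6])[CH2:2][S@@:7](C)=[N:4]S(=O)(=O)c1cccnc1>>C[C:3]([CH2:6][N:4](S(=O)(=O)c1cccnc1)[S:7]C)=[CH2:2]` are C6-N4, which forms, and C2-S7, which breaks. Read from the structures, S7 carries a methyl group and the allyl chain through C2, and N4 carries the sulfonyl group with its pyridine ring. In the product N4 is bonded to C6, S7 and that sulfonyl group, and S7 keeps its methyl group. The chain is now attached by its other end: C6 is the carbon on nitrogen, and C2 is a methylene end. The double bond of the chain changes place: C6-C3 drops to a single bond and C3-C2 rises to a double bond. The S7-N4 double bond drops to a single bond. The methyl group stays on C3. The step drawn here, read from left to right, is a [2,3] rearrangement of an allyl sulfilimine to an N-allyl sulfenamide.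

The saddle point between these two structures and the minima on both sides were optimised at B3LYP-D3(BJ)/def2-SVP in the gas phase, and every other level here is a single point on those geometries. Two questions are open. How high is the barrier at each level, and by how much does each value differ from the value at the geometry's own level? A third concerns the energy of the product relative to the reactant at each level.

What follows is electronic energy at B3LYP-D3(BJ)/def2-SVP in the gas phase, with each barrier counted from the reactant at its lowest located minimum, wherever nothing else is named. The reactant faces a barrier that comes to 8.6 kcal/mol in electronic energy above the reactant at its lowest located minimum at B3LYP-D3(BJ)/def2-SVP in the gas phase. The first single point gives a barrier that comes to 19.4 kcal/mol in electronic energy above the reactant at its lowest located minimum at M06-2X/def2-TZVP//B3LYP-D3(BJ)/def2-SVP in the gas phase. A second single point yields a barrier that comes to 15.5 kcal/mol in electronic energy above the reactant at its lowest located minimum at ωB97X-D/6-311+G(d,p)//B3LYP-D3(BJ)/def2-SVP in the gas phase. The third single point returns a barrier that comes to 19.9 kcal/mol in electronic energy above the reactant at its lowest located minimum at ωB97X-D/def2-TZVP//B3LYP-D3(BJ)/def2-SVP in the gas phase.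

Now the other end of the path, where the new bond to nitrogen is complete and the chain has left sulfur. The step as a whole has a reaction energy of -27.9 kcal/mol in electronic energy between the reactant and the product, each at its lowest located minimum at B3LYP-D3(BJ)/def2-SVP in the gas phase. The first single point gives a reaction energy of -19.9 kcal/mol in electronic energy between the reactant and the product, each at its lowest located minimum at M06-2X/def2-TZVP//B3LYP-D3(BJ)/def2-SVP in the gas phase. For the second single point the figure is a reaction energy of -26.5 kcal/mol in electronic energy between the reactant and the product, each at its lowest located minimum at ωB97X-D/6-311+G(d,p)//B3LYP-D3(BJ)/def2-SVP in the gas phase. The third yields a reaction energy of -19.1 kcal/mol in electronic energy between the reactant and the product, each at its lowest located minimum at ωB97X-D/def2-TZVP//B3LYP-D3(BJ)/def2-SVP in the gas phase.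

How does each single-point barrier stand against the barrier at the geometry's own level? The levels come in the same order as before. In electronic energy in the gas phase, the change from B3LYP-D3(BJ)/def2-SVP to M06-2X/def2-TZVP//B3LYP-D3(BJ)/def2-SVP raises the barrier, counted from the reactant at its lowest located minimum, by 10.8 kcal/mol. For the second single point, in electronic energy in the gas phase, the change from B3LYP-D3(BJ)/def2-SVP to ωB97X-D/6-311+G(d,p)//B3LYP-D3(BJ)/def2-SVP raises the barrier, counted from the reactant at its lowest located minimum, by 6.9 kcal/mol. Finally, in electronic energy in the gas phase, the change from B3LYP-D3(BJ)/def2-SVP to ωB97X-D/def2-TZVP//B3LYP-D3(BJ)/def2-SVP raises the barrier, counted from the reactant at its lowest located minimum, by 11.3 kcal/mol.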